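What sits on the reacting atoms as drawn in `CC(=O)[CH:2]=[N+:7]=[N-:8].CC/[CH:6]=[CH:3]/C>>CC[C@H:6]1[N:8]=[N:7][C@H:2](C(C)=O)[C@@H:3]1C`? On the left, the diazo compound carries an acetyl group on C2, its carbon end, and the nitrogen chain runs from C2 through N7 to N8. The alkene beside it is drawn trans, with a methyl group on C3 and an ethyl group on C6.

As drawn, from left to right, this step is a 1,3-dipolar cycloaddition of a diazo compound to an alkene.

What stands on the right? There is one molecule, a ring of five atoms that runs C2, N7, N8, C6, C3 and back to C2.

Which bonds are new? Two bonds form. C2-C3 joins the carbon with the acetyl group to the carbon with the methyl group. N8-C6 joins the end nitrogen to the carbon with the ethyl group.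

Which bonds are gone? No pair of atoms bonded on the left is parted on the right. C2-N7 drops to a single bond, and C3-C6 drops to a single bond.

What becomes of the formal charges? The left side has a plus charge on N7 and a minus charge on N8. The product is drawn with none.

What does the drawing fix at the ring carbons? C2, C3 and C6 each carry a defined configuration in the product.

For both reaction energies the reactant side's energy is taken off the product side's: a difference between the separate, relaxed molecules of the two sides; the class is one in which two molecules become one; geometries, harmonic frequencies and energies are all computed at B3LYP-D3(BJ)/def2-SVP in the gas phase.

A correction of +4.8 kcal/mol leads from this step's reaction energy of -25.1 kcal/mol in electronic energy to -20.3 kcal/mol with zero-point energy.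

The correction is a change in zero-point energy, the energy that every vibration keeps even at absolute zero: one molecule made from two has more vibrations than the two had together.

Whatever the class, over 22,029 computed steps in which two molecules become one, the largest with 28 non-hydrogen atoms, the median of the corrections is +4.5 kcal/mol and four in five fall between +3.4 kcal/mol and +5.6 kcal/mol; a step of an unknown class can go by this: add 4.5 kcal/mol to its electronic reaction energy, give or take 1.1 kcal/mol. That margin comes from the classes counted, most of them cycloadditions, and holds less often outside them.

Counting this class alone, 719 steps give a median correction of +4.9 kcal/mol, four in five between +4.1 kcal/mol and +5.6 kcal/mol; this step's own correction lies inside that range.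

The reaction energy with zero-point energy of a further step of this class is estimated by its electronic reaction energy plus 4.9 kcal/mol, the margin being 0.8 kcal/mol (how far that range reaches from its median); what the margin covers is the correction's spread, not the error of a reaction energy.

On this step the coarser rule gives -20.6 kcal/mol against -20.3 kcal/mol computed: 0.3 kcal/mol apart, inside the coarser rule's margin of 1.1 kcal/mol.

Worked with the class's median, -25.1 kcal/mol plus 4.9 kcal/mol comes to -20.2 kcal/mol, 0.1 kcal/mol from the computed -20.3 kcal/mol, inside the class's margin of 0.8 kcal/mol; here the class's rule comes nearer.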